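`CC[C:3](CC)([CH2:5]C(F)F)[S@@:1](C)=[O:4]`

H5-O4 has to be made, and H5-C5 and C3-S1 have to be broken, in `CC[C:3](CC)([CH2:5]C(F)F)[S@@:1](C)=[O:4]>>CC[C:3](CC)=[CH:5]C(F)F.C[S:1][OH:4]`. As drawn, from left to right, this step is a sulfoxide syn elimination. The reactant is a sulfoxide. Its sulfur, S1, is bonded to C3, a methyl group and O4, and the drawing gives this sulfur a fixed configuration. C3 carries two ethyl groups and C5. C5 is a methylene carbon: it holds H5, another hydrogen and a difluoromethyl group. The product side has two separate molecules. One is the alkene `CC[C:3](=[CH:5]C(F)F)CC`, in which C5-C3 rises to a double bond. In this alkene, C3 has its two ethyl groups at one end of the double bond, and C5 has one hydrogen and the difluoromethyl group at the other end. The other molecule is methanesulfenic acid, `C[S:1][OH:4]`. H5 passes from C5 to O4, and O4 is the hydroxyl oxygen of this acid. S1 has lost its bond to carbon C3 and has the methyl group and O4 as its two neighbours. The link between sulfur and oxygen is drawn double in the reactant and single in the acid. All energies are electronic energies in the gas phase; a reaction energy is the difference between the separate, relaxed molecules of the two sides; both levels are run on one set of geometries, from B3LYP-D3(BJ)/def2-SVP. From B3LYP-D3(BJ)/def2-SVP to B3LYP-D3(BJ)/def2-TZVP this step's reaction energy goes from 12.6 kcal/mol to 14.4 kcal/mol: the reaction energy shifts by +1.8 kcal/mol. Over 121 counted steps of this class, the shift has a median of +4.7 kcal/mol, eight of ten from +2.9 kcal/mol to +6.1 kcal/mol; this step, not one of those counted, lies under that span. For a further step in this class, its reaction energy at B3LYP-D3(BJ)/def2-SVP plus 4.7 kcal/mol stands for the one at B3LYP-D3(BJ)/def2-TZVP, with a margin of 1.8 kcal/mol, that span's farthest reach from its median; the margin tells how well the one level can stand in for the other in this class, not how accurate either is. On this step: 12.6 kcal/mol plus 4.7 kcal/mol gives 17.3 kcal/mol; the value computed at B3LYP-D3(BJ)/def2-TZVP is 14.4 kcal/mol, 2.9 kcal/mol away, outside the margin; without the median shift the two values lie 1.8 kcal/mol apart: on this step the rule widens the gap.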